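`[N-:9]=[N+:6]=[O:2].CC(C)C[CH:7]=[C:8](C)C`

The bonds O2-C7 and N9-C8 have to be made in `[N-:9]=[N+:6]=[O:2].CC(C)C[CH:7]=[C:8](C)C>>CC(C)C[C@@H:7]1[O:2][N:6]=[N:9][C:8]1(C)C`: what does this step do to its two molecules, atom by atom?

The step drawn here, read from left to right, is a 1,3-dipolar cycloaddition of nitrous oxide to an alkene.

Nitrous oxide is drawn as the open chain `[N-:9]=[N+:6]=[O:2]`, with a negative formal charge on the terminal N9, a positive formal charge on the central N6, and O2 at the other terminus. The alkene `CC(C)C[CH:7]=[C:8](C)C` is an open chain with its double bond between C7 and C8. C8 carries two methyl groups, and C7 carries one hydrogen and an isobutyl group. The new O2-C7 bond joins the oxygen terminus of nitrous oxide to the alkene carbon with the isobutyl group. The new N9-C8 bond joins the nitrogen terminus to the alkene carbon with the two methyl groups. O2-N6 drops to a single bond, and C7-C8 drops to a single bond; what is lost in each case is one bond of a double bond, and no pair of atoms comes apart. The product `CC(C)C[C@@H:7]1[O:2][N:6]=[N:9][C:8]1(C)C` is a single neutral molecule, with neither formal charge left on N9 or N6. Its ring of five atoms closes through O2, N6, N9, C8 and C7, and its one ring double bond lies between N6 and N9. C7 is a stereocentre on the product side, and the drawing gives it one configuration.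

The geometries, the harmonic frequencies and the energies all come from one level, B3LYP-D3(BJ)/def2-SVP in the gas phase; a reaction energy here is the product side's energy less the reactant side's, taken between the separate, relaxed molecules of the two sides; the class is one in which two molecules become one.

This step's reaction energy: -8.7 kcal/mol in electronic energy, -5.5 kcal/mol with zero-point energy; the correction is +3.2 kcal/mol.

Zero-point energy is what vibrations hold even at absolute zero; one molecule made from two has more vibrations than the two had together.

Leaving the class aside and counting all 22,029 computed steps in which two molecules become one, none larger than 28 non-hydrogen atoms, the median of the corrections is +4.5 kcal/mol and four in five fall between +3.4 kcal/mol and +5.6 kcal/mol; for a step whose class is not counted, that gives: electronic reaction energy plus 4.5 kcal/mol, margin 1.1 kcal/mol. That margin comes from the classes counted, most of them cycloadditions, and holds less often outside them.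

Within the class, over 152 counted steps, the correction has its median at +3.0 kcal/mol; +2.5 kcal/mol to +3.4 kcal/mol holds four of five; this step lies inside that range.

For a further step of the class: add 3.0 kcal/mol to its electronic reaction energy to obtain the one with zero-point energy; margin 0.5 kcal/mol, that range's farthest reach from its median; such a margin covers the correction alone and says nothing of how accurate either reaction energy is.

For this step the count of molecules alone leads to -4.2 kcal/mol, the calculation to -5.5 kcal/mol: a gap of 1.3 kcal/mol, outside the count's margin of 1.1 kcal/mol.

With the class's median instead, -8.7 kcal/mol plus 3.0 kcal/mol makes -5.7 kcal/mol, 0.2 kcal/mol away from the computed -5.5 kcal/mol, inside the class's margin of 0.5 kcal/mol; on this step the class's rule is the closer of the two.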